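`C[C:4]#[N+:6][S-:8].C[C:2](C)=[CH:7]CC#N>>C[C:4]1=[N:6][S:8][C:2](C)(C)[C@@H:7]1CC#N`

`C[C:4]#[N+:6][S-:8].CCO[CH:7]=[C:2](C)C>>CCO[C@@H:7]1[C:4](C)=[N:6][S:8][C:2]1(C)C`

As drawn, from left to right, either reaction is a 1,3-dipolar cycloaddition of a nitrile sulfide to an alkene.

The cyanomethyl member and the ethoxy member start from one and the same nitrile sulfide, a chain of three atoms, C4, N6 and S8. C4 carries a methyl group, and as drawn N6 bears the positive charge and S8 the negative one. The alkene partners also have a good deal in common: C2 and C7 are the two alkene carbons, C2 carries two methyl groups, and C7 carries one hydrogen.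

In each reaction two bonds form, C4-C7 and S8-C2. C7-C2 drops to a single bond, and C4-N6, drawn triple in the nitrile sulfide, is drawn double in the product. No bond is drawn as breaking.

The one group that is changed sits directly on C7, an atom that gains a bond. In the cyanomethyl member, C7 carries a methylene linked to a cyano group. In the ethoxy member, C7 carries an oxygen, and that oxygen carries an ethyl group.

Each product is a five-membered ring running from C4 through N6, S8, C2 and C7 and back to C4. Its methyl groups stay on C4 and C2, and C7 is drawn as a stereocentre holding its hydrogen and the changed group.

Which barrier is the lower is said only for gaps over 1.0 kcal/mol; for either member a barrier is the height above the separated molecules; one set of geometries, from B3LYP-D3(BJ)/def2-SVP, serves both levels; electronic energy and the gas phase hold for every barrier here.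

At M06-2X/def2-TZVP the calculation gives 12.2 kcal/mol for the cyanomethyl member and 16.2 kcal/mol for the ethoxy member; the gap is 4.0 kcal/mol, and the lower barrier is the cyanomethyl member's.

The barriers at ωB97M-V/def2-TZVP are 10.9 kcal/mol for the cyanomethyl member and 14.7 kcal/mol for the ethoxy member; the gap is 3.8 kcal/mol, and the lower barrier is the cyanomethyl member's.

Set against M06-2X/def2-TZVP, ωB97M-V/def2-TZVP moves the cyanomethyl member's barrier by -1.3 kcal/mol and the ethoxy member's by -1.5 kcal/mol; taken as the ethoxy member's barrier less the cyanomethyl member's, the gap is +4.0 kcal/mol at M06-2X/def2-TZVP and +3.8 kcal/mol at ωB97M-V/def2-TZVP, a move of 0.2 kcal/mol.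

Over 1,039 counted pairs, made of 586 reactions of this class, 1.3 kcal/mol is the median size of a barrier's move and 0.3 kcal/mol that of a gap's; eight of ten gaps move by 0.5 kcal/mol or less; counted over the 696 pairs whose gap is called at M06-2X/def2-TZVP: the same order at ωB97M-V/def2-TZVP in 641, the other order in none, too close to call in 55; this pair is among those counted.

Turning to a further pair of the class, the gap at ωB97M-V/def2-TZVP is usually found within 0.5 kcal/mol of the gap at M06-2X/def2-TZVP; a single barrier is another matter: its median move, 1.3 kcal/mol, is at least twice the gap's, 0.3 kcal/mol; how true either level is lies outside these numbers.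

With 0.2 kcal/mol, the move of this pair's gap lies within the 0.5 kcal/mol that eight of ten keep; and the order stands: the lower barrier is the cyanomethyl member's at M06-2X/def2-TZVP and at ωB97M-V/def2-TZVP.

How often such an estimate holds was counted on some computed cases of the class; for further cases it may hold less often.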